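A: The forecaster could see the structures, the bonds that change, the level and the medium. It could see none of the calculation's numbers.

B: Then start from the drawing.

A: The step as drawn is `CCc1ccccc1-[c:4]1[n:6][n:5][n:8](C)[n:1]1>>CCc1ccccc1[C:4]#[N+:1][N-:8]C.[N:6]#[N:5]`.

B: And its name?

A: As drawn, from left to right, this step is a loss of dinitrogen from a 2,5-disubstituted tetrazole to a nitrile imine.

B: Read the ring for me.

A: The ring is five-membered, with the atoms C4, N6, N5, N8 and N1 in that sequence. C4 carries an aryl group with an ethyl group ortho to the ring, and N8 carries the methyl group. As drawn, C4-N6 and N8-N5 break. N5 and N6 leave as dinitrogen, while C4, N1 and N8 stay joined.

B: What cost did the forecaster see in that?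

A: The forecaster reasoned that breaking up the ring would cost a great deal of delocalization energy. It reasoned that the product dipole would be a high-energy species, and that dinitrogen would only partly compensate. The forecaster concluded that the step would be substantially endothermic.

B: Could the substituents help?

A: The forecaster expected modest help from the aryl group, since the ortho substituent would twist it out of plane. The methyl group on N8 should do little.

B: And the two breaking bonds?

A: The forecaster expected C4-N6 to stretch further than N8-N5. It reasoned that the carbon end would gain the most from building the triple bond to N1. The forecaster thought that N8-N5 would be reluctant to stretch. To the forecaster, the triple bond of dinitrogen would have to be well developed for that.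

B: What look did that give the transition state?

A: The forecaster judged that an endothermic step with both bonds so stretched would have a late transition state.

B: Now the calculation.

A: Unless something else is named, an energy here is an electronic energy at ωB97M-V/def2-TZVP on geometries from B3LYP-D3(BJ)/def2-SVP in the gas phase, and a barrier is counted from the minimum at the reactant end of the path. The path runs in one stage.

B: What separates the two ends?

A: The calculation has a reaction energy in electronic energy between the minima at the two ends of the path at ωB97M-V/def2-TZVP//B3LYP-D3(BJ)/def2-SVP in the gas phase that comes to 23.8 kcal/mol.

B: And how high is the climb?

A: The path carries a barrier of 49.6 kcal/mol in electronic energy above the minimum at the reactant end of the path at ωB97M-V/def2-TZVP//B3LYP-D3(BJ)/def2-SVP in the gas phase. The blind forecast of 44.0 kcal/mol for the barrier in electronic energy above the minimum at the reactant end of the path at ωB97M-V/def2-TZVP//B3LYP-D3(BJ)/def2-SVP in the gas phase lies 5.6 kcal/mol under the calculated value.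

B: Take the bonds one at a time, starting with the one to the ring carbon.

A: The optimised ring has C4-N6 measuring 1.37 Å at the reactant end of the path, and the saddle structure has C4-N6 measuring 1.82 Å at the transition state. The forecast of 2.05 Å for C4-N6 is 0.23 Å longer than the calculated value.

B: And the bond at the methylated nitrogen?

A: The same two structures have N8-N5 measuring 1.33 Å at the reactant end of the path and N8-N5 measuring 2.12 Å at the transition state. The forecast of 1.75 Å for N8-N5 is 0.37 Å shorter than the calculated value.

B: What do the electrons say?

A: Bond orders come next, and by bond order is meant the Wiberg bond order in the IAO basis, by charge the IAO charge, at B3LYP-D3(BJ)/def2-SVP. The calculation assigns a bond order of 0.52 for C4-N6 at the transition state and a bond order of 0.35 for N8-N5. The same structure has a bond order of 1.85 for C4-N1 and a bond order of 2.50 for N5-N6.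

B: What about the methylated nitrogen itself?

A: N8 carries a charge of 0.15 e on N8 at the reactant end of the path, and then a charge of -0.17 e on N8 at the transition state.

B: Where does that leave the breaking bonds on the way from reactant to product?

A: C4-N6 stands at 62% of its change in bond order, and N8-N5 stands at 73% of its change in bond order. On average the two breaking bonds stand at 67% of their change in bond order. The blind forecast that the transition state would be late holds: this is a late transition state.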